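`C[C@:3]1(c2cc(F)cc(F)c2)[CH:6]=[CH:9][O:8]1>>C/[C:3](c1cc(F)cc(F)c1)=[CH:6]/[CH:9]=[O:8]`

`C[C@@:3]1(C(F)F)[CH:6]=[CH:9][O:8]1>>C/[C:3](C(F)F)=[CH:6]/[CH:9]=[O:8]`

As drawn, from left to right, either reaction is a four-electron ring opening of a 2H-oxete.

The ring is common to both: the 3,5-difluorophenyl member and the difluoromethyl member each start from a four-membered ring of three carbons and one oxygen. Going round it, C3 is a saturated ring carbon that carries a methyl group and is bonded to O8 and to C6. C6 and C9 share the ring's double bond, and O8 links C9 back to C3. The chemistry on the page is the same for both members. O8-C3 breaks and the ring opens. C6-C3 rises to a double bond, O8-C9 rises to a double bond, and C9-C6 drops to a single bond.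

The one group that is changed sits directly on C3, an atom that loses a bond. In the 3,5-difluorophenyl member it is a benzene ring with a fluorine on each of the two meta positions. In the difluoromethyl member it is a carbon bearing two fluorines and a hydrogen. Each product is an open-chain conjugated aldehyde: C9 and O8 make up the aldehyde group, and C3 still carries its methyl group and the changed group. C3 is a stereocentre in each drawn ring and in neither product.

Gaps of 1.0 kcal/mol or less are left uncalled; the zero of both barriers is the reactant at its lowest located minimum; all barriers here come from one level, B3LYP-D3(BJ)/def2-SVP, in the gas phase; one set of geometries, from B3LYP-D3(BJ)/def2-SVP, serves both kinds of energy, and the harmonic frequencies come from there too; a free energy here means 298.15 K and an ideal gas at 1 atm for every molecule.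

The 3,5-difluorophenyl member's barrier stands at 22.3 kcal/mol and the difluoromethyl member's at 24.8 kcal/mol in electronic energy: the 3,5-difluorophenyl member has the lower barrier, by 2.5 kcal/mol.

In free energy the barrier is 20.4 kcal/mol for the 3,5-difluorophenyl member and 22.0 kcal/mol for the difluoromethyl member; the gap is 1.6 kcal/mol, and the lower barrier is the 3,5-difluorophenyl member's.

From electronic energy to free energy the 3,5-difluorophenyl member's barrier moves by -1.9 kcal/mol and the difluoromethyl member's by -2.8 kcal/mol; the gap, the difluoromethyl member's barrier less the 3,5-difluorophenyl member's, goes from +2.5 kcal/mol to +1.6 kcal/mol: a move of 0.9 kcal/mol.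

Over 368 counted pairs, made of 264 reactions of this class, a barrier's move has a median size of 1.9 kcal/mol, a gap's move one of 0.4 kcal/mol, and eight of ten gaps move by no more than 1.0 kcal/mol; counted over the 296 pairs whose gap is called in electronic energy: the same order in free energy in 282, the other order in none, too close to call in 14; this pair is among those counted.

Where a further pair of the class comes in, the estimate of the gap in free energy is the gap in electronic energy, to within 1.0 kcal/mol in eight cases of ten; a single barrier is another matter: its median move, 1.9 kcal/mol, is at least twice the gap's, 0.4 kcal/mol; what is counted is what the change of the kind of energy does to a pair's gap, not the error of the harmonic treatment.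

The gap of this pair moves by 0.9 kcal/mol, which lies within the 1.0 kcal/mol that covers eight cases of ten; the pair's order holds: the 3,5-difluorophenyl member has the lower barrier in electronic energy and in free energy.

How often such an estimate holds was counted on some computed cases of the class; for further cases it may hold less often.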